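On seeing `C(c1cc(ccc1)F)N1C(=O)c2n(cc([c:4]2[O-:7])C(OCC)=O)CC1.c1(ccc(F)cc1)[CH2:3][Br:2]>>c1c(ccc(F)c1)[CH2:3][O:7][c:4]1c2C(N(Cc3cc(F)ccc3)CCn2cc1C(OCC)=O)=O.[Br-:2]`, the forecaster reasoned that O7 should attack C3 in a single step while bromide should depart from the same carbon. The step is a halide displacement at carbon by an aryloxide. The forecaster judged the nucleophile to be strongly stabilised. The charge on O7 was thought to spread into the neighbouring ester group and through the ring toward the lactam carbonyl. To the forecaster this made O7 a soft, weakly basic oxygen and no hot alkoxide. A bare alkoxide would meet a low central barrier, and a delocalised oxyanion would meet a considerably higher one. The forecaster expected the two partners to be held by a strong ion-dipole attraction, with contacts to the benzylic hydrogens and the aromatic ring. The barrier should therefore include the loss of this binding, the reorganisation needed to bring O7 to the back of C3 and some loss of delocalisation in the anion. Bromide as a good leaving group and an activated benzylic centre should hold the barrier down. The forecaster judged bromide and the stabilised oxyanion to be of comparable stability as anions. The new bond to oxygen was thought to be stronger than the one lost. The forecaster pictured a transition state roughly central to slightly late and somewhat loose. C3-Br2 should be clearly stretched beyond its length in the bromide, and O7-C3 should stay clearly above its final length in the product.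

The origin of both energies and geometries is OrbMol v2, which is a neural network potential. Gas-phase electronic energy is meant, measured from the complex of both partners, unless said otherwise. For the height of this step, the calculation assigns an 11.4 kcal/mol barrier. The blind guess of 14.0 kcal/mol for the barrier came out 2.6 kcal/mol too high. GFN2-xTB yielded charges and Wiberg bond orders. Around O7 the computation gives a bond order of 0.26 for O7-C3 at the saddle and a bond order of 1.38 for C4-O7. The three atoms of the exchange are arranged with O7-C3-Br2 at 165° at the transition state. The new bond has O7-C3 of length 1.45 Å at the product end of the path, set against an O7-C3 distance of 2.08 Å at the transition state. The forecast of 2.02 Å for O7-C3 came out 0.06 Å too short. The bond that breaks carries a bond order of 0.49 for C3-Br2. Its length is given by a C3-Br2 distance of 1.99 Å at the start of the path, set against a C3-Br2 distance of 2.47 Å in the transition state. The guess of 2.40 Å for C3-Br2 ended up 0.07 Å too short. One starting conformer lies behind the barrier. The potential imitates ωB97M-V with def2-TZVPD.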